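Start with the groups around the reacting atoms in this drawing: `Clc1ccc([C:1](=[O:3])[SiH3:8])cc1>>Clc1ccc([C:1][O:3][SiH3:8])cc1`. The step drawn here, read from left to right, is a 1,2-shift of silicon from carbon to oxygen in an acylsilane. On the left, the carbonyl carbon C1 has three partners: the oxygen O3, joined by a double bond, the silicon Si8, and a carbon of the benzene ring. Si8 carries three hydrogens, and C1 is its one link to the rest of the molecule. O3 is bonded to C1 alone. The ring bears a chlorine on the carbon opposite the one attached to C1. Both molecules are drawn neutral. On the right, silicon sits on oxygen: Si8-O3 is a new bond, and O3 links Si8 and C1. The Si8-C1 bond breaks. C1-O3 drops to a single bond. C1 ends up with two partners, the ring carbon and O3, and is drawn as a carbene carbon.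

Every barrier is taken from the reactant at its lowest located minimum; a solvent model enters by single points alone, on the geometries optimised in the gas phase; the level is B3LYP-D3(BJ)/def2-SVP throughout, and the kind of energy is electronic. This step's barrier stands at 34.9 kcal/mol in the gas phase and at 35.8 kcal/mol in a conductor-like polarizable continuum model of acetonitrile; that makes a shift of +0.9 kcal/mol. Among the steps counted for the class, 105 in all, the barrier shifts by a median of +1.0 kcal/mol, in eight of ten steps by +0.2 kcal/mol to +1.7 kcal/mol; this step, itself counted, lies within that span. Turning to a further step of this class, the barrier in the gas phase plus 1.0 kcal/mol serves as the estimate of the one in the conductor-like model of acetonitrile; the margin on that is 0.8 kcal/mol (so far does the span reach from its median); the margin speaks of the shift alone and leaves open whether the continuum model is right; at 0.8 kcal/mol the margin is over half of the median's 1.0 kcal/mol: the rule says which way the barrier shifts rather than how far. This step's barrier by the rule is 34.9 kcal/mol plus 1.0 kcal/mol, which is 35.9 kcal/mol; computed in the conductor-like model of acetonitrile, the barrier is 35.8 kcal/mol, a distance of 0.1 kcal/mol, inside the margin; the barrier in the gas phase, left as it is, lies 0.9 kcal/mol from the value computed in the conductor-like model of acetonitrile.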